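Start with the ring where the bonds change: at the transition state the reacting atoms form a ring of five atoms, and they come from this reaction: `Cl[C:1]#[N+:7][O-:4].CC/[CH:6]=[CH:8]\C>>CC[C@@H:6]1[C:1](Cl)=[N:7][O:4][C@@H:8]1C`.

Three of the five belong to the chloro nitrile oxide: C1, N7 and O4, bonded in that sequence. Chlorine is bonded to C1. As drawn, C1-N7 is a triple bond, N7 carries a formal positive charge and O4 a formal negative charge. The other two atoms are C6 and C8, the alkene carbons of the pentene, joined by the double bond C6-C8. C6 bears the ethyl group, C8 bears the methyl group, and each of the two also has one hydrogen.

Now walk round the ring. The three-atom unit has C1 and O4 as its ends, and the two-atom unit has C6 and C8 as its ends. The product pairs them this way: C1 with C6, O4 with C8. Two bonds form, C1-C6 and O4-C8, both in the same step.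

The rest is bookkeeping on the drawn structures. C1 keeps its chlorine, and C1-N7 drops to a double bond. C6-C8 drops to a single bond. O4 stays attached to N7, and the product as drawn has no formal charges. The product, an isoxazoline, is a five-membered ring as drawn, running C1, N7, O4, C8, C6 and back to C1. The ethyl group ends up on the ring carbon next to the chlorine-bearing C1, and the methyl group on the ring carbon next to O4. C6 and C8 are the two stereocentres drawn in the product. Nothing leaves: every atom of both reactants ends up in the product.

Question for later me: how high is the barrier for this step?

Energies are electronic, at B3LYP-D3(BJ)/def2-SVP; the barrier is counted from the complex of the two partners; each number in a solvent rests on single points at the gas-phase geometries and is set against the gas phase; 0.5 kcal/mol or less counts as about the same.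

The calculation gives this cycloaddition a barrier of 9.3 kcal/mol in the gas phase.

With the conductor-like model, acetonitrile raises the barrier by 0.7 kcal/mol; toluene raises it by 0.4 kcal/mol: the second counts as about the same as in the gas phase.

With SMD, acetonitrile raises the barrier by 0.2 kcal/mol; toluene raises it by 0.3 kcal/mol: both count as about the same as in the gas phase.

For each solvent the two continuum models, the conductor-like one and SMD, give barriers within 0.5 kcal/mol of each other.

The charges are IAO charges.

The labelled atoms are C1, N7 and O4 of the nitrile oxide and C6 and C8 of the alkene; at them C1-C6 and O4-C8 form, C1-N7 drops to a double bond and C6-C8 drops to a single bond.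

Signs aside, the labelled atoms bear 0.21 e less charge at the transition state than at the reactant end of the path.

Take 100 steps computed alike whose labelled atoms bear over 0.10 e less charge, signs aside, at the transition state: acetonitrile in the conductor-like model lowers the barrier in 31 of them, leaves it about the same in 36 and raises it in 33; this step is among the 33 with the higher barrier; in SMD acetonitrile leaves this step's barrier about the same.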